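I start from one molecule, `C=CCOC(=C)C(C)C`, and I end at one molecule, `C=CCCC(=O)C(C)C`. Two paths join them. The labelled change is `CC(C)[C:9]([O:1][CH2:4][CH:5]=[CH2:2])=[CH2:3]>>CC(C)[C:9](=[O:1])[CH2:3][CH2:2][CH:5]=[CH2:4]`. The list of bonds is one list for both paths, and what differs is the name: one path goes through a boat, the other through a chair.

I read the reactant atom by atom. C9 carries the isopropyl group. C9 has a double bond to C3 and a single bond to O1. O1 is joined to C4, C4 is joined to C5, and C5 has a double bond to C2. So a chain runs from C3 through C9, O1, C4 and C5 to C2. Both ends of that chain are methylene carbons, and these two ends must join.

Now I write down the changes. C3-C2 forms. O1-C4 breaks. C9-O1 rises to a double bond. C4-C5 rises to a double bond. C3-C9 drops to a single bond. C5-C2 drops to a single bond. That makes one bond formed and one bond broken, and each double bond of the reactant has moved to a new place. The product has its oxygen double-bonded to C9, and the isopropyl group is still on C9.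

At the transition state the reacting atoms form a ring of six atoms. I walk round it: O1, C4, C5, C2, C3, C9, and back to O1. The boat and the chair hold these atoms in this one order. The drawn bonds give me nothing to tell the two apart, so I go to the transition states themselves.

My questions are these. How far has O1-C4 come at each transition state? Does C3-C2 keep pace with it? How high is each barrier? And what separates the two transition states?

The bond orders are of Wiberg's kind, in the IAO basis and the charges are IAO charges, at B3LYP-D3(BJ)/def2-SVP. I take the boat now. O1-C4 has made 56% of its change in bond order at the boat transition state. Then the forming bond: at the boat transition state, C3-C2 is less advanced than O1-C4.

I turn to the chair and put the two questions again. O1-C4 has made 51% of its change in bond order at the chair transition state. Turning to the forming bond, at the chair transition state, C3-C2 is less advanced than O1-C4. Where on the path does each saddle point stand? The transition state is central in both paths.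

Energy comes next. The level is ωB97M-V/def2-TZVP//B3LYP-D3(BJ)/def2-SVP in the gas phase and the energies are given in electronic energy, unless something else is named; a barrier is counted from the reactant at its lowest located minimum. Both paths end at the one product, and I settle the two ends of the step before I look at what lies between them. For the step as a whole, the calculation finds that the reaction energy in electronic energy between the separate, relaxed molecules of the two sides at ωB97M-V/def2-TZVP//B3LYP-D3(BJ)/def2-SVP in the gas phase on the chair path, -20.4 kcal/mol, and that on the boat path, -20.4 kcal/mol, are about the same.

Now I measure each transition state from the one reactant. For the two saddle points, going from the chair path to the boat path raises the barrier in electronic energy above the reactant at its lowest located minimum at ωB97M-V/def2-TZVP//B3LYP-D3(BJ)/def2-SVP in the gas phase by 3.7 kcal/mol, from 33.2 kcal/mol to 36.9 kcal/mol. At the fork, the chair path is favoured over the boat path, of the paths computed.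

What sets the two transition states apart? I line up the forming bond and the charges on four atoms of the ring. Side by side, the two paths are about the same in the share of its change in bond order that C3-C2 has made, the charge on C3, the charge on O1, the charge on C4 and the charge on C2, all at the transition state. I still hold the two shares for O1-C4 from above, each beside its own ring shape.

How far does the gap hang on the level? For the level of the geometries, the barrier in electronic energy above the reactant at its lowest located minimum at B3LYP-D3(BJ)/def2-SVP in the gas phase on the boat path, 30.7 kcal/mol, is higher than that on the chair path, 27.9 kcal/mol.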